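Bonds to make and break in `C/[C:1](=[CH:7]\N)[CH:2](C)[C:5](N)=O>>C[C:1]1([C:5](N)=O)[CH:7](N)[CH:2]1C`: C2-C7 and C5-C1 form, C2-C5 breaks. What is called its class here: steps of two public data sets, computed anew, whose bonds form, break and change in order between the same elements and in the same pattern as this one's.

The reactant is a neutral open chain with no ring and no formal charges. C1 is an alkene carbon: it carries a methyl group, is double-bonded to C7 and single-bonded to C2. C7, the other end of that double bond, carries one hydrogen and an amino group. C2 is a saturated carbon with one hydrogen and a methyl group, and it links C1 to C5. C5 is the carbonyl carbon of a primary amide: it has its doubly bonded oxygen and an amino group of its own, and C2 is its one carbon neighbour. The two nitrogens stand on different carbons, one on C7 and one on C5.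

Four bonds are involved. C2-C5 breaks: the amide group leaves C2. C5-C1 forms: the amide group is attached at C1. C2-C7 forms, joining the two carbons that flank C1. C1-C7 drops to a single bond. C1-C2 stays as drawn, and so do the bonds from C5 to its oxygen and nitrogen, the carbon-nitrogen bond at C7 and the bonds to both methyl groups. Every hydrogen stays on its atom.

At the saddle point the reacting atoms form a ring of four atoms.

The product is a cyclopropane, a three-membered ring of C1, C2 and C7. C1 now bears the methyl group and the amide group, C2 a hydrogen and a methyl group, C7 a hydrogen and the amino group.

Geometries from B3LYP-D3(BJ)/def2-SVP; on them electronic energies in the gas phase, barriers from the minimum at the reactant end of the path. From B3LYP/def2-SVP to B3LYP-D3(BJ)/def2-SVP this step's barrier goes from 85.6 kcal/mol to 85.6 kcal/mol: by 0.0 kcal/mol. Among the 256 steps of its class computed alike the median move is -0.5 kcal/mol; between -1.8 kcal/mol and +0.2 kcal/mol lie eight of ten: this step lies inside that span. A small median move, -0.5 kcal/mol: what counts on a next step of this class computed alike is the allowance, 1.3 kcal/mol around the barrier at B3LYP/def2-SVP with the median added: it held in eight of ten or more of these steps. On this step itself 85.6 kcal/mol with the median added gives 85.1 kcal/mol, 0.5 kcal/mol from the 85.6 kcal/mol at B3LYP-D3(BJ)/def2-SVP: within that allowance; with nothing added the two barriers lie 0.0 kcal/mol apart; this step is itself among the 256 steps counted.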